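What has to happen in `CN1[CH2:5][CH:2]=[C:9](C[Si](C)(C)C)[CH2:3]1>>Cn1[cH:5][cH:2][c:9](C[Si](C)(C)C)[cH:3]1.[H][H]`, and how high is the barrier for it?

The bonds to make and break come straight from the labels: H5-H3 forms, C5-H5 breaks and C3-H3 breaks, so one bond is made and two are broken. Now look at where those hydrogens sit. The reactant `CN1[CH2:5][CH:2]=[C:9](C[Si](C)(C)C)[CH2:3]1` is a five-membered ring of one nitrogen and four carbons. The nitrogen carries a methyl group and is bonded to C5 and C3. Each of those two carbons is a ring methylene, so each has two hydrogens and gives up exactly one of them. C5 is joined to C2, C3 is joined to C9, and C2 and C9 share the one double bond of the ring. C9 also carries the trimethylsilylmethyl group, and C2 carries a hydrogen. H5 and H3 therefore stand on two carbons that are not bonded to each other: the nitrogen links them one way round the ring, and C2 and C9 link them the other way.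

What does the ring look like once those hydrogens are gone? C5 and C3 each keep one hydrogen, and the drawn product shows how the ring bonds answer that. C5-C2 rises to a double bond. C9-C3 rises to a double bond. C2-C9 drops to a single bond. So the one double bond of the reactant gives way to two, and the ring is now the pyrrole `Cn1[cH:5][cH:2][c:9](C[Si](C)(C)C)[cH:3]1`, with the methyl group still on nitrogen and the silicon side chain still on C9. The second product is dihydrogen, `[H][H]`. H5 and H3 leave and the ring bonds change in the same step.

No structure was relaxed in a solvent: each number there rests on single points at the gas-phase geometries and is set against the gas phase; energies are electronic, at B3LYP-D3(BJ)/def2-SVP, the barrier counted from the minimum at the reactant end of the path; 0.5 kcal/mol or less counts as about the same. For this path the calculation gives a barrier of 44.6 kcal/mol in the gas phase. In acetonitrile the conductor-like model lowers the barrier by 0.9 kcal/mol and SMD lowers it by 0.7 kcal/mol. In toluene the conductor-like model lowers the barrier by 0.4 kcal/mol and SMD lowers it by 0.1 kcal/mol: both count as about the same as in the gas phase. Between the two solvents in the conductor-like model the barrier differs by 0.5 kcal/mol, which counts as about the same. The charges are IAO charges. The named atoms are H5 and H3 themselves, C5 and C3 that hold them, and C2 and C9 that link those two carbons; at them H5-H3 forms, C5-H5 and C3-H3 break, C5-C2 and C9-C3 rise to double bonds, and C2-C9 drops to a single bond. At the transition state the named atoms bear 0.18 e less charge, signs aside, than at the reactant end of the path. Take 100 steps computed alike whose named atoms bear over 0.10 e less charge, signs aside, at the transition state: acetonitrile in the conductor-like model lowers the barrier in 31 of them, leaves it about the same in 36 and raises it in 33; this step is among the 31 with the lower barrier; in SMD acetonitrile lowers this step's barrier.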